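`O=[C:5]([CH:7]=[N+:4]=[N-:3])[CH2:8]C(F)(F)F`

What does this diazo ketone turn into, atom by atom, and which bonds are different at the end?

Let's read the groups at the reacting atoms in the reaction as drawn: C5 is the carbonyl carbon, C7 carries one hydrogen and the diazo group, with N4 bonded to C7 and N3 at the end, and C8 is a methylene carbon that carries the trifluoromethyl group: `O=[C:5]([CH:7]=[N+:4]=[N-:3])[CH2:8]C(F)(F)F>>[N:3]#[N:4].O=[C:5]=[CH:7][CH2:8]C(F)(F)F`. The step drawn here, read from left to right, is a Wolff rearrangement.

The left side is one molecule, the diazo ketone, in which C5 stands between C7 and C8. N4 bears a formal positive charge and N3 a formal negative charge. The right side is two separate molecules. One is dinitrogen, made of N3 and N4. The other is a ketene, in which C5 is bonded to its oxygen and to C7, and C7 carries its hydrogen and C8. The new bond is C8-C7. C8-C5 is gone, so C8 passes from C5 to the neighbouring carbon C7. C7-N4 is gone as well. C5-C7 rises to a double bond. N4-N3, drawn as a double bond on the left, is a neutral triple bond on the right.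

By reaction energy is meant the difference between the separate, relaxed molecules of the two sides; all energies are electronic energies in the gas phase; the geometries come from B3LYP-D3(BJ)/def2-SVP and stay the same at both levels. At B3LYP-D3(BJ)/def2-SVP this step's reaction energy is -23.4 kcal/mol; at ωB97M-V/def2-TZVP it is -35.2 kcal/mol: the reaction energy shifts by -11.8 kcal/mol. Over 110 counted steps of this class, the shift has a median of -11.2 kcal/mol, eight of ten from -12.1 kcal/mol to -10.9 kcal/mol; this step, one of those counted, lies inside that span. With a further step of this class in hand, take 11.2 kcal/mol off the value at B3LYP-D3(BJ)/def2-SVP, and the result estimates that step's reaction energy at ωB97M-V/def2-TZVP, usually to within 0.9 kcal/mol, that span's farthest reach from its median; the margin is on the shift between the two levels alone, not on how accurate either level is. Applied to this step, the rule turns -23.4 kcal/mol into -34.6 kcal/mol (less 11.2 kcal/mol), where ωB97M-V/def2-TZVP gives -35.2 kcal/mol, a gap of 0.6 kcal/mol, inside the margin.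

How often such an estimate holds was counted on some computed cases of the class; for further cases it may hold less often.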